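`COC(=O)[C:7](C#N)=[N+:4]=[N-:2].C/[N:8]=[CH:9]/CC(F)F`

Look first at what sits on the reacting atoms. In the diazo compound, C7 carries a methyl ester group and a cyano group, and it has no hydrogen. C7 is double-bonded to N4, which bears the formal plus charge, and N4 is joined to the end nitrogen N2, which bears the formal minus charge. In the imine, N8 carries a methyl group, while C9 carries one hydrogen and a difluoroethyl chain: a methylene group, then a carbon with two fluorines and a hydrogen. That chain and the methyl group are drawn on opposite sides of the C9-N8 double bond. The reaction as drawn is `COC(=O)[C:7](C#N)=[N+:4]=[N-:2].C/[N:8]=[CH:9]/CC(F)F>>COC(=O)[C@:7]1(C#N)[N:4]=[N:2][N:8](C)[C@@H:9]1CC(F)F`. As drawn, from left to right, this step is a 1,3-dipolar cycloaddition of a diazo compound to an imine.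

Reading across the arrow, two bonds form, and each one joins an end of the diazo unit to an end of the imine. C7-C9 is a new bond between the two carbons. N2-N8 is a new bond between the end nitrogen and the imine nitrogen. C7-N4 drops to a single bond, and C9-N8 drops to a single bond. The product holds a new ring of five atoms, two carbons and three nitrogens, and it is drawn with no formal charges. In that ring, C7 bears the ester and cyano groups, C9 bears its hydrogen and the difluoroethyl chain, and N8 bears its methyl group. C7 and C9 are both drawn as stereocentres.

On geometries from B3LYP-D3(BJ)/def2-SVP throughout: electronic energies in the gas phase, with barriers from the separated molecules. This step's barrier is 30.6 kcal/mol at B3LYP/def2-SVP and 20.4 kcal/mol at B3LYP-D3(BJ)/def2-SVP: it moves by -10.2 kcal/mol. That move has a median of -8.5 kcal/mol in its class (61 steps computed alike) and runs from -10.2 kcal/mol to -6.6 kcal/mol in eight of ten: this step lies at the lower edge of that span. In eight of ten or more of these steps the class's median, added to the barrier at B3LYP/def2-SVP, gave the barrier at B3LYP-D3(BJ)/def2-SVP to within 1.9 kcal/mol: on a next step of the class computed alike allow for that much. On this step itself 30.6 kcal/mol with the median added gives 22.1 kcal/mol, 1.7 kcal/mol from the 20.4 kcal/mol at B3LYP-D3(BJ)/def2-SVP: within that allowance; taken as it is, the barrier at B3LYP/def2-SVP misses that at B3LYP-D3(BJ)/def2-SVP by 10.2 kcal/mol; this step is one of the 61 steps counted.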